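`[Pd+:6](<-[OH:2][B-:3]1(OCCO1)[c:1]1ccc(F)cc1)([c:4]1cnccc1Cc1c2c(cccc2)n(c1)OCCC)<-[P:5](C(C)(C)C)(C(C)(C)C)C(C)(C)C`

Next to the metal we find a pyridine ring held through C4, a phosphorus group at P5, and a hydroxyl oxygen, O2, which gives both its electrons to Pd6: `[Pd+:6](<-[OH:2][B-:3]1(OCCO1)[c:1]1ccc(F)cc1)([c:4]1cnccc1Cc1c2c(cccc2)n(c1)OCCC)<-[P:5](C(C)(C)C)(C(C)(C)C)C(C)(C)C>>[Pd:6](<-[P:5](C(C)(C)C)(C(C)(C)C)C(C)(C)C)([c:1]1ccc(cc1)F)([c:4]1cnccc1Cc1c2c(cccc2)n(c1)OCCC)<-[OH:2][B:3]1OCCO1`. Both energies and geometries rest on a neural network potential, OrbMol v2. The phosphine is tri-tert-butylphosphine, bound through P5. On the pyridine, the ring carbon beside C4 carries a methylene link to an indole, and the indole nitrogen bears a propoxy chain. Now we look at boron: B3 holds O2, the oxygens of a ring built from ethylene glycol, and C1 of a fluorophenyl group. The drawing puts a positive charge on Pd6 and a negative charge on B3, and both charges are gone at the end. At the start C1 is bound to B3 and already reaches the fourth site on Pd6. The traveller is the fluorophenyl ring, while O2 stays on the metal and on boron. The step is an aryl transfer from boron to palladium (a transmetalation).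

The drawing gives connections and leaves the geometry open, and we write that on the board as questions. How far along is the carbon transfer at the top of the climb? Does boron keep its tetrahedral shape there? Which atoms face each other across Pd6? What happens to the metal's other ties?

Pd6-C1 runs from 2.38 Å through 2.14 Å at the saddle to 2.02 Å. C1-B3 is 1.64 Å in the form it leaves and 1.98 Å at the saddle point. In the form it leaves the angle Pd6-C1-B3 is 83°, at the transition state 76°. The sum of the three oxygen-boron-oxygen angles at B3 reads 341° at the saddle point, against 325° in the form it leaves and 360° in the form it reaches. At the saddle point the four atoms on Pd6 pair off, C1 across from P5 and O2 across from C4. The angle P5-Pd6-C1 runs from 171° at the transition state to 170° in the form it reaches. In the form it leaves Pd6-P5 is 2.35 Å, at the saddle point 2.42 Å, in the form it reaches 2.50 Å. Pd6-C4 is 1.98 Å in the form it leaves, 1.99 Å at the saddle point and 1.99 Å in the form it reaches. The bond Pd6-C1 is completed, and C1-B3 is lost.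

The potential stands in for ωB97M-V/def2-TZVPD. Now we turn to the energies. Barriers count from the starting minimum, in gas-phase electronic energy, except where stated. The climb costs a barrier of 9.7 kcal/mol in electronic energy. The barrier comes from a single starting conformer. Thermal terms give us 8.6 kcal/mol as the free energy of activation at 298 K (Grimme's treatment of low modes). We also note a barrier of 12.4 kcal/mol in electronic energy for the way back. The step ends 2.7 kcal/mol below its start in electronic energy. In free energy at 298 K the end lies at -4.8 kcal/mol against the start. This is a single step of the cycle, from a complex treated as formed.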